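What has to be made and broken to get from the two molecules on the left to the one on the right in `C[CH:5]=[C:7]=O.CC(C)(C)C=[C:4]=[O:9]>>CC(C)(C)/C=[C:4]1/[C@@H:5](C)[C:7](=O)[O:9]1`?

Two new bonds have to be made, C5-C4 and C7-O9, and each joins an atom of one ketene to an atom of the other. The step drawn here, read from left to right, is a [2+2] cycloaddition of two ketenes to a 4-alkylidene beta-lactone (the diketene type).

Let us take the molecules one at a time. On the left stands `C[CH:5]=[C:7]=O`, methylketene, whose C5 carries a methyl group and one hydrogen and is double-bonded to C7; C7 is in turn double-bonded to an unlabelled oxygen. Beside it stands `CC(C)(C)C=[C:4]=[O:9]`, tert-butylketene, in which a carbon bearing a tert-butyl group and one hydrogen is double-bonded to C4, and C4 is double-bonded to O9.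

On the right stands `C[C@H:5]1[C:7](=O)[O:9]/[C:4]1=C\C(C)(C)C`, a single molecule with one ring of four atoms. Going round it, C4 is bonded to C5, C5 to C7, C7 to O9 and O9 to C4. C5-C7 drops to a single bond, and C4-O9 drops to a single bond. C5 now has four different partners, namely C4, C7, the methyl group and its hydrogen, and it is drawn as a stereocentre. C7 bears a carbonyl oxygen, O9 is the ring oxygen, and C4 holds a double bond out of the ring to the carbon with the tert-butyl group and its hydrogen.

Electronic energies in the gas phase are used throughout; one set of geometries, optimised at B3LYP-D3(BJ)/def2-SVP, serves both levels; each reaction energy is taken between the separate, relaxed molecules of the two sides. The reaction energy of this step is -30.3 kcal/mol at B3LYP-D3(BJ)/def2-SVP, -23.7 kcal/mol at B3LYP-D3(BJ)/def2-TZVP, a shift of +6.6 kcal/mol. Over 134 counted steps of this class, the median shift is +6.4 kcal/mol and eight of ten fall between +5.9 kcal/mol and +7.2 kcal/mol; this step is not among those counted; it lies inside that span. For a further step in this class, the class's rule gives its reaction energy at B3LYP-D3(BJ)/def2-TZVP as the one at B3LYP-D3(BJ)/def2-SVP plus 6.4 kcal/mol, give or take 0.8 kcal/mol, that span's farthest reach from its median; such a margin covers the move from one level to the other and says nothing of the error left at the second. Applied to this step, the rule turns -30.3 kcal/mol into -23.9 kcal/mol (plus 6.4 kcal/mol); the value computed at B3LYP-D3(BJ)/def2-TZVP is -23.7 kcal/mol, a gap of 0.2 kcal/mol, inside the margin. B3LYP-D3(BJ)/def2-TZVP puts this step's reaction energy too high: on the same geometries ωB97M-V/def2-TZVP gives -30.4 kcal/mol.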